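Look at the groups on the labelled atoms of this drawing: `C(COc1ccccc1)(=O)N(C[CH:7]=[CH2:1])c1cc(/C(C)=N/N/C(N)=N\[H])cc(/C(=N\N/C(=N\[H])N)C)[c:2]1>>c1c(cccc1)OCC(N1c2[c:2]([CH2:1][CH:7]C1)c(/C(=N\N/C(=N\[H])N)C)cc(/C(C)=N/N/C(N)=N\[H])c2)=O`. What sits next to C2? In the reactant C2 is a ring carbon bearing the unpaired electron; one ring neighbour carries the amide nitrogen and the other carries a hydrazone arm. That nitrogen also bears a phenoxyacetyl group and an allyl group, whose terminal methylene carbon C1 is double-bonded to C7. Which bonds change? C1-C2 forms, and C1-C7 becomes single. In the product the unpaired electron sits on C7, inside the new ring. As drawn, the step is a six-membered ring closure by an aryl radical onto an allyl group.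

What would you expect from the structures alone? The forecaster reasoned that the aryl radical was very reactive and that gaining a strong carbon-carbon bond at the cost of a pi bond would be strongly exothermic. It reasoned that the transition state should be early. The forecaster thought that the short tether would have to twist for C1 to reach the radical orbital, and that this twist should add a cost.

Now the transition state: how long is the forming bond? The optimised structure has C1-C2 measuring 2.35 Å at the transition state. The guess of 2.28 Å for C1-C2 proved 0.07 Å too short. For the double bond, you can set three pictures side by side: C1-C7 at 1.32 Å at the path's start, C1-C7 at 1.34 Å at the saddle and C1-C7 at 1.49 Å at the path's end.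

How high does the barrier lie? The origin of both energies and geometries is a neural network potential, OrbMol v2. For the energies, the scale is gas-phase electronic energy, from the minimum on the reactant side. The calculation yields a barrier that comes to 3.6 kcal/mol. The blind guess of 7.5 kcal/mol for the barrier turned out 3.9 kcal/mol too high. And where does the step finish? For the whole step you get a -38.6 kcal/mol reaction energy from one end of the path to the other. The path began from one initial conformer. The potential stands in for ωB97M-V with def2-TZVPD.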